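How high is the barrier of `CS[C:7](=[S:3])[O:2][c:9]1ccccc1C(=O)N(C)C>>CS[C:7]([S:3][c:9]1ccccc1C(=O)N(C)C)=[O:2]`, and how far does that number differ from one level of theory to the next?

Start with the bonds that have to change: C9-S3 has to form and C9-O2 has to break. C9 is the ring carbon that carries O2 on the left of the arrow and S3 on the right. Nothing leaves and nothing joins: the same atoms stand on both sides, and the whole change happens inside one molecule. C7, the carbon that bears the methylthio group, stays bonded to both O2 and S3. Across the arrow, O2-C7 rises to a double bond and C7-S3 drops to a single bond. The dimethylamide group stands on the ring carbon next to C9, and its bonds are drawn alike on both sides. The step drawn here, read from left to right, is a 1,3 shift of an aryl group from oxygen to sulfur in O-aryl thiono compounds.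

Three things are open. How high does the saddle point between these two structures stand over the reactant? Where does the product lie relative to the reactant? And how much of each answer belongs to the level at which the energy is taken? To ask that last question cleanly, keep the structures fixed: the saddle point and the minima on both sides were optimised at B3LYP-D3(BJ)/def2-SVP, and every other level here is a single point on those structures.

The level is B3LYP-D3(BJ)/def2-SVP in the gas phase, the energies are given in electronic energy and a barrier is counted from the reactant at its lowest located minimum, unless something else is named. For the step from `CSC(=S)Oc1ccccc1C(=O)N(C)C` to the saddle point, the calculation finds a 43.4 kcal/mol barrier at B3LYP-D3(BJ)/def2-SVP in the gas phase, in electronic energy, above the reactant at its lowest located minimum. The other end of the path, `CSC(=O)Sc1ccccc1C(=O)N(C)C`, comes with a -10.0 kcal/mol reaction energy at B3LYP-D3(BJ)/def2-SVP in the gas phase, in electronic energy, between the reactant and the product, each at its lowest located minimum.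

Now hold those structures and exchange the level. The first single point brings in another functional and another basis set. The saddle point then comes out with a 47.4 kcal/mol barrier at M06-2X/def2-TZVP//B3LYP-D3(BJ)/def2-SVP in the gas phase, in electronic energy, above the reactant at its lowest located minimum. At the product end stands a -9.4 kcal/mol reaction energy at M06-2X/def2-TZVP//B3LYP-D3(BJ)/def2-SVP in the gas phase, in electronic energy, between the reactant and the product, each at its lowest located minimum. With B3LYP-D3(BJ)/def2-SVP as the reference, M06-2X/def2-TZVP//B3LYP-D3(BJ)/def2-SVP gives a barrier, counted from the reactant at its lowest located minimum, that is 4.0 kcal/mol higher, in electronic energy in the gas phase.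

The second single point keeps the basis set of the geometry and exchanges the functional. Here the saddle point shows a 47.8 kcal/mol barrier at ωB97X-D/def2-SVP//B3LYP-D3(BJ)/def2-SVP in the gas phase, in electronic energy, above the reactant at its lowest located minimum. The product end shows a -8.6 kcal/mol reaction energy at ωB97X-D/def2-SVP//B3LYP-D3(BJ)/def2-SVP in the gas phase, in electronic energy, between the reactant and the product, each at its lowest located minimum. With B3LYP-D3(BJ)/def2-SVP as the reference, ωB97X-D/def2-SVP//B3LYP-D3(BJ)/def2-SVP gives a barrier, counted from the reactant at its lowest located minimum, that is 4.4 kcal/mol higher, in electronic energy in the gas phase.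

The last single point keeps that functional and exchanges the basis set. The saddle point now has a 45.0 kcal/mol barrier at ωB97X-D/def2-TZVP//B3LYP-D3(BJ)/def2-SVP in the gas phase, in electronic energy, above the reactant at its lowest located minimum. For the product end there is a -10.7 kcal/mol reaction energy at ωB97X-D/def2-TZVP//B3LYP-D3(BJ)/def2-SVP in the gas phase, in electronic energy, between the reactant and the product, each at its lowest located minimum. With B3LYP-D3(BJ)/def2-SVP as the reference, ωB97X-D/def2-TZVP//B3LYP-D3(BJ)/def2-SVP gives a barrier, counted from the reactant at its lowest located minimum, that is 1.6 kcal/mol higher, in electronic energy in the gas phase.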